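Start with the drawing, and keep your finger on it as we go. `Cn1c2nc(OCc3ccccn3)c[n:7][c:3]2[c:8](-[c:4]2[n:1]ccc[c:9]2[O:5][CH:6](F)F)[n:2]1` Begin at the far end, at the pyridine ring whose carbon beside its nitrogen carries a methylene group. That methylene leads through an ether oxygen onto a pyrazine ring. Walk around this ring and you reach N7, then C3, a carbon shared with the pyrazole ring fused alongside. Follow the pyrazole from C3 to C8, and from C8 to N2. A methyl group sits on the pyrazole nitrogen beside N2. Now stop at C8, where the single bond C4-C8 runs out to a second pyridine ring. That ring has N1 bonded to C4, and C9 on the other side of C4. C9 carries O5, and O5 carries C6, the carbon of a difluoromethyl group. What happens at this bond? No bond forms or breaks: this is a turn about the single bond between two aromatic rings, through the point where they lie in one plane.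

What stands at the edges of the turning bond? Of the four atoms beside the axis, C3 belongs to a fused ring, N2 is bare, C9 bears an ether oxygen and N1 is bare. The drawing leaves you some questions. Which atoms meet as the rings pass? In the flat form C9 lines up with N2, and N1 with C3. Only this passage was computed, not the one that brings C9 past C3. Does the ether arm on C9 stay put? The motion takes a turn about C9-O5 with it.

How far do the rings turn? The twist of one ring against the other is about 45° at the outset, 1° at the top and about 50° at the finish. At the top the torsion angle C9-C4-C8-C3 comes to -179°. What meets on each edge? O5···N2 at 2.69 Å is the closest contact on its side at the top. N1···N7 closes to 3.03 Å at the top. What does the frame do? The angle C9-C4-C8 moves from 122° through 125° at the top to 122°. And the axis bond? C4-C8 is 1.47 Å at all three points.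

What, finally, does the passage cost you? Read each energy as a gas-phase electronic energy and each barrier as the height above the first minimum. OrbMol v2, a neural network potential taught on ωB97M-V/def2-TZVPD results, gave the structures and energies; only one starting conformer was followed. The climb takes a barrier of 4.1 kcal/mol, and the descent from the far side takes 1.3 kcal/mol for the reverse step. The second minimum sits 2.8 kcal/mol above the first.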